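Note to self: read this one off the drawing and leave the energies for the end.

The step as drawn: `C[BH-:9](C)[O+:7]=[CH:4]Cc1ccc(C(F)(F)F)cc1>>C[B:9](C)[O:7][CH2:4]Cc1ccc(C(F)(F)F)cc1`.

Left side, groups. B9 carries two methyl groups and H9, and its fourth bond goes to O7, which gives boron a formal minus charge. O7 holds a formal plus charge and a double bond to C4. C4 carries one hydrogen of its own and a methylene group. That methylene group links C4 to a benzene ring, and the ring has a trifluoromethyl group para to the methylene. So the two formal charges sit on neighbouring atoms, and the hydrogen that moves starts on the boron end of that pair.

Right side. B9 has kept its two methyl groups and now has three bonds, the third one to O7, with no formal charge. O7 is neutral, with single bonds to B9 and C4. C4 now carries two hydrogens, the former H9 being one of them, next to the same methylene group. The benzene ring and the trifluoromethyl group look the same on both sides of the arrow, and so do the methyl groups on boron.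

Reading across: no atom comes in and none leaves, and one species goes to one species. H9 is the atom that changes partner: B9-H9 breaks and H9-C4 forms in the same step. B9 and C4 are both bonded to O7, so H9 passes between two atoms that share a neighbour. C4-O7 drops to a single bond. B9-O7 is drawn single on both sides of the arrow. The chain from O7 out to the ring ends up as two methylene groups in a row.

How high is the saddle point between the two ends?

Each number in a solvent rests on single points at the gas-phase geometries, in electronic energy at B3LYP-D3(BJ)/def2-SVP, and is set against the gas phase; the barrier is counted from the minimum at the reactant end of the path; up to 0.5 kcal/mol counts as about the same.

For H9 on its way from B9 to C4, the calculation finds a barrier of 10.5 kcal/mol in the gas phase.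

For acetonitrile, the conductor-like model raises the barrier by 1.4 kcal/mol; SMD raises it by 1.9 kcal/mol.

For toluene, the conductor-like model raises the barrier by 0.7 kcal/mol; SMD raises it by 0.8 kcal/mol.

Acetonitrile leaves the barrier 0.7 kcal/mol above where toluene leaves it, both in the conductor-like model.

The charges are IAO charges.

The named atoms are B9, the boron; H9, the hydrogen on it; O7, the oxygen; and C4, the carbon double-bonded to O7 on the left: at them H9-C4 forms, B9-H9 breaks and C4-O7 drops to a single bond.

Signs aside, the named atoms bear 0.21 e more charge at the transition state than at the reactant end of the path.

Take 100 steps computed alike whose named atoms bear over 0.10 e more charge, signs aside, at the transition state: acetonitrile in the conductor-like model lowers the barrier in 62 of them, leaves it about the same in 21 and raises it in 17; this step is among the 17 with the higher barrier; in SMD acetonitrile raises this step's barrier.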